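How does this four-membered ring come apart, and how high is the barrier on each of its two paths?

Let us take it patiently, and begin with the drawing itself, `COC(OC)[C@@H:7]1[O:3][C:6](=O)[C:1]1(C)C`. The ring in it has four members: three carbons and one oxygen. Now walk around it. C7 carries one hydrogen and a dimethyl acetal group, whose central carbon holds two methoxy oxygens. O3 is the ring oxygen and links C7 to C6. C6 is the carbonyl carbon, with its oxygen outside the ring. C1 carries two methyl groups and joins C6 back to C7.

Each ring bond can be broken on one path and kept on the other, and that is the fork. The path that loses a ketene is drawn as `COC(OC)[C@@H:7]1[O:3][C:6](=O)[C:1]1(C)C>>COC(OC)[CH:7]=[O:3].C[C:1](C)=[C:6]=O`. On that path C1-C7 breaks and O3-C6 breaks, while C7-O3 rises to a double bond and C1-C6 rises to a double bond. That leaves an aldehyde at C7, with the acetal group beside it, and a ketene built from C6 and C1, with both methyl groups on C1. On the path that loses carbon dioxide, C1-C6 breaks and C7-O3 breaks, while C1-C7 rises to a double bond and O3-C6 rises to a double bond. That leaves an alkene between C7 and C1, along with carbon dioxide.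

What might one foresee from these structures alone? The forecaster reasoned, mistakenly, that the acetal oxygens would stabilise any positive character gathering at C7 as C7-O3 stretched; they are separated from C7 by a saturated carbon, so they cannot donate by resonance and instead withdraw electrons inductively. It thought that the two methyl groups at C1 would favour the emerging double bond and would lower that transition state. The forecaster argued that carbon dioxide would exert a strong pull, and that the transition state would inherit a good share of it. On the other fork, the forecaster reasoned that breaking a carbon-carbon single bond along with the acyl carbon-oxygen bond would be intrinsically harder. It judged that the ketene would lack the stabilisation of carbon dioxide. The forecaster expected that the loss of carbon dioxide path would have the lower barrier, and it guessed a size for the gap.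

Barriers are counted from the reactant at its lowest located minimum; unless something else is named they are given in electronic energy, in the gas phase, at ωB97M-V/def2-TZVP//B3LYP-D3(BJ)/def2-SVP. The blind forecast that the loss of carbon dioxide path would have the lower barrier holds: the barrier in electronic energy above the reactant at its lowest located minimum at ωB97M-V/def2-TZVP//B3LYP-D3(BJ)/def2-SVP in the gas phase on the loss of carbon dioxide path, 45.7 kcal/mol, is lower than that on the loss of a ketene path, 61.4 kcal/mol. As for the size of the gap, the blind forecast of 10.0 kcal/mol for the gap by which the loss of carbon dioxide path would lie below the other, both barriers taken in electronic energy above the reactant at its lowest located minimum at ωB97M-V/def2-TZVP//B3LYP-D3(BJ)/def2-SVP in the gas phase, came out 5.7 kcal/mol too small.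

How far has each bond gone at the saddle point? The bond orders are of Wiberg's kind, in the IAO basis, at B3LYP-D3(BJ)/def2-SVP. C1-C7 stands at 63% of its change in bond order at the transition state of the loss of a ketene path, and O3-C6 stands at 74% of its change in bond order. Turning to the other fork, C1-C6 stands at 43% of its change in bond order at the transition state of the loss of carbon dioxide path, and C7-O3 stands at 77% of its change in bond order. C7-O3 is further along than C1-C6 at the transition state of the loss of carbon dioxide path.

With both transition states in view, the loss of carbon dioxide path is favoured over the loss of a ketene path, of the paths computed. The barrier in electronic energy above the reactant at its lowest located minimum at ωB97M-V/def2-TZVP//B3LYP-D3(BJ)/def2-SVP in the gas phase of the loss of carbon dioxide path lies 15.7 kcal/mol below that of the loss of a ketene path.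

What sets the two transition states apart? Begin with the place of each along its path. The mean share of their change in bond order that the two breaking bonds have made at the transition state of the loss of a ketene path, 69%, is larger than that at the transition state of the loss of carbon dioxide path, 60%. The transition state of the loss of a ketene path is late, and the transition state of the loss of carbon dioxide path is central. Next comes the balance between the two breaking bonds in each. The synchronicity at the transition state of the loss of carbon dioxide path, 0.72, is smaller than that at the transition state of the loss of a ketene path, 0.92.

The two product sides deserve a look as well: the reaction energy in electronic energy between the separate, relaxed molecules of the two sides at ωB97M-V/def2-TZVP//B3LYP-D3(BJ)/def2-SVP in the gas phase on the loss of carbon dioxide path, -6.5 kcal/mol, is lower than that on the loss of a ketene path, 39.9 kcal/mol. One last pair of barriers belongs beside these: the barrier in electronic energy above the reactant at its lowest located minimum at B3LYP-D3(BJ)/def2-SVP in the gas phase on the loss of carbon dioxide path, 40.3 kcal/mol, is lower than that on the loss of a ketene path, 57.3 kcal/mol.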